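Look at the board: the first reaction is `[H]/N=C(/C)C#[C:4][CH2:10][NH2:13]>>[NH2+:13]=[CH-:10].[H]/N=C(/C)C#[CH:4]`, and the second reaction is `O=[C:7]([O:6][CH2:1][C:5]#[N:9])[NH2:11]>>[N:9]1=[C:5]([NH2:11])[CH2:1]1.O=[C:7]=[O:6]`. Each arrow starts from a single molecule and points to two. Read each drawing atom by atom and hold on to the labels: they mark the atoms whose bonds change.

Begin with the first reaction. What goes in is `[H]/N=C(/C)C#[C:4][CH2:10][NH2:13]`, an open chain of seven heavy atoms. Walk along it from the left. A nitrogen carrying one hydrogen is double-bonded to a carbon; that carbon also holds a methyl group and is attached to a carbon-carbon triple bond. The other end of the triple bond is C4. From C4 the chain goes on to the methylene carbon C10, and C10 carries the amino group with its nitrogen N13. One of the two hydrogens on C10 is named H10. Count along the chain and you find eight bonds to hydrogen: one on the imine nitrogen, three in the methyl group, two on C10 and two on N13.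

Now the changes. Two bonds break and one forms. C10-H10 breaks, and C10-C4 breaks. C4-H10 forms: H10 leaves C10 and ends on C4, the carbon that C10 was bonded to. C10-N13 rises to a double bond. Look at C4 for a moment: it starts bonded to C10 and to its partner in the triple bond, and it ends bonded to H10 and to that same partner. Now look at C10: it starts with two hydrogens, C4 and N13 as neighbours, and it ends with one hydrogen and N13.

At the end you have two molecules. One is `[H]/N=C(/C)C#[CH:4]`, with the imine group and the methyl group in place and a triple bond that now ends in C4 carrying the former H10. The other is `[NH2+:13]=[CH-:10]`: C10 and N13 joined by a double bond, one hydrogen on C10, two on N13, a formal plus charge on N13 and a formal minus charge on C10. At the saddle point a ring holds C4, C10 and H10, and C10-N13 lies outside it. What does the calculation make of this step? All barriers here stand at ωB97M-V/def2-TZVP on geometries from B3LYP-D3(BJ)/def2-SVP in the gas phase; each barrier is counted from the minimum at the reactant end of the path. Zero-point and thermal terms come from a frequency calculation at B3LYP-D3(BJ)/def2-SVP, at 298.15 K. The first reaction's barrier in kcal/mol: electronic energy 78.4; with zero-point energy 73.8; enthalpy 74.4; free energy (harmonic, 1 atm) 72.3; free energy (low modes after Grimme, 1 M) 73.0.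

Now turn to the second reaction. What goes in is `O=[C:7]([O:6][CH2:1][C:5]#[N:9])[NH2:11]`, again an open chain of seven heavy atoms. At one end stands the cyano group, with C5 triple-bonded to N9. C5 is attached to the methylene carbon C1, C1 to the oxygen O6, and O6 to the carbonyl carbon C7. C7 holds a double-bonded oxygen, which carries no label, and the amino group with its nitrogen N11. O6, C7, the carbonyl oxygen and N11 make up a carbamate group. The drawing has four bonds to hydrogen, two on C1 and two on N11, and all four stay where they are.

Six bonds change here. C1-O6 breaks, and C7-N11 breaks. N11-C5 forms, and C1-N9 forms. C5-N9 drops from a triple to a double bond, and C7-O6 rises to a double bond. Trace the amino group: N11 leaves C7 and ends on C5. Trace N9 as well: it starts bonded to C5 alone, and it ends bonded to C5 and to C1.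

And what is left of the carbamate group at the end? Carbon dioxide, `O=[C:7]=[O:6]`, with C7 between two double-bonded oxygens, one of them O6. The other molecule is `[N:9]1=[C:5]([NH2:11])[CH2:1]1`, with a ring of three atoms, C1, C5 and N9, a double bond between C5 and N9, and the amino group on C5. At the saddle point the reacting atoms form a ring of six. The barrier of the second reaction, kind by kind, in kcal/mol: 78.8 (electronic energy), 76.4 (with zero-point energy), 76.3 (enthalpy), 75.8 (free energy, harmonic, 1 atm), 76.3 (free energy, low modes after Grimme, 1 M).

A move of the standard state from 1 atm to 1 M changes neither free-energy barrier: one species goes in and one saddle point comes out in each reaction. The low modes' treatment after Grimme moves the first reaction's barrier by about +0.6 and the second's by about +0.5 kcal/mol in the last step, apart from the standard state.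

Put the two drawings next to each other and read them once more. Both chains hold a triple bond with a methylene carbon beside it, both hold an amino group, and both hold two nitrogens. Oxygen appears in the second reaction alone. In the first reaction the triple bond joins carbon to carbon from start to end; in the second reaction it joins carbon to nitrogen, and the product has a double bond there. The first reaction cuts its chain at one carbon-carbon bond and releases a neutral unit of two heavy atoms, drawn with opposite formal charges. The second reaction cuts a carbon-oxygen bond and a carbon-nitrogen bond and releases a neutral molecule of three atoms. Its other product holds a ring, while both products of the first reaction are open. Reading the pair as a pair, in the first reaction a hydrogen is among the atoms whose bonds form or break, in the second reaction none is; both start from one molecule and end as more than one; the two are paired because their electronic barriers lie within 5.0 kcal/mol, their heavy atoms within three, they share no molecule and are not of one class. The two barriers, within 1.0 kcal/mol of each other in electronic energy, lie 3.3 kcal/mol apart in free energy (low modes after Grimme, 1 M), the second reaction's the higher. Zero-point energy changes the first reaction's barrier less the second's by -2.2, the step to enthalpy by +0.7, the step to free energy by -1.6 and the last step by +0.2 kcal/mol: -2.9 kcal/mol in all, from -0.4 kcal/mol in electronic energy to -3.3 kcal/mol in free energy (low modes after Grimme, 1 M); a plus raises the first reaction's barrier against the second's. No other step moves the gap as far as zero-point energy does; in 81 of every 100 pairs of this kind (a hydrogen at the changing bonds in one reaction alone; both from one molecule to more than one) drawn as this one is, computed alike, in which one step leads at all, the same step leads; zero-point energy and the step to enthalpy pull against each other. With zero-point energy the first reaction's barrier changes by -4.6 and the second reaction's by -2.4 kcal/mol: the lower step, by 2.2 kcal/mol, is the first reaction's.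

C10-H10 sits on the methylene carbon between the triple bond and the amino group of `[H]/N=C(/C)C#[C:4][CH2:10][NH2:13]`. Above 2,500 cm-1 the first reaction has eight modes in the reactant and seven at the saddle point, the second four and four; in both the first count equals the number of bonds to hydrogen atoms; the first reaction has one such mode fewer at its saddle point and one bond to hydrogen that breaks, C10-H10; the second reaction has none fewer and none that breaks. With everything else in the count, the first reaction's zero-point step has -4.2 from the modes above 2,500 cm-1 and -0.4 kcal/mol from all other modes together, the second's 0.0 and -2.4 kcal/mol: the part of the modes above 2,500 cm-1 is the lower in the first reaction, by 4.2 kcal/mol. In our pair the hydrogen on the move belongs to the first reaction, and the zero-point step is the lower where a hydrogen is among the atoms whose bonds form or break, as in 82 of 100 pairs of this kind; here every pair of the kind is counted, whichever step leads, and only the two zero-point steps are compared. The modes above 2,500 cm-1 are the stretches of the bonds to hydrogen; in the first reaction the hydrogen whose bond breaks has no such stretch at the saddle point, and that stretch's zero-point energy comes off the barrier; of the 4.2 kcal/mol that the modes above 2,500 cm-1 put between the two zero-point steps, all other modes together take back 2.0 kcal/mol.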